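The molecule is drawn as `C[C:7](C)(CO)[N:10]1[CH2:3][C@H:6]([CH3:1])[N:2]([C:9](CC2([C@H]3COC[C@@H](C4CC4)N3S(=O)(=O)c3ccc(F)cc3)CC2)=[O:8])[CH2:4][CH2:5]1`. At the far end of the drawing, a fluorinated benzene ring carries a sulfonyl group, which leads to the nitrogen of a morpholine ring bearing a cyclopropyl group. The morpholine carbon beside that nitrogen sits on a cyclopropane ring, and a methylene links the cyclopropane to the carbonyl carbon C9, whose oxygen is O8. C9 acylates N2 of the piperazine ring, the moving part C6-C3-N10-C5-C4-N2. Methyl C1 hangs on C6, and N10 carries the tertiary carbon C7, with its pair of methyl groups and its hydroxymethyl arm. No bond forms or breaks: this is a piperazine ring leaving its chair. In the chair, C1 on C6 is axial and C7 on N10 is equatorial. A chair with an axial group need not be the lower of the ring's two chairs.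

The forecaster began with N2, which lay planar with its acyl group C9 and had already flattened the chair there, making departure a little cheaper than in a saturated carbocycle. The axial methyl C1 was taken to sit where it avoided the amide plane, and a twist form was thought to keep it pseudo-axial while easing its contacts across the ring, a small gain for the non-chair form. The main penalty was placed at C7, which in a twist or boat would swing from its comfortable equatorial seat toward the hydrogens on C3 and C5, although N10 could ease this by flattening or inverting. The hydroxyl arm was judged to keep its contact with the N10 lone pair in both forms and to cancel out, and a new reach to O8 seemed unlikely. With the small relief and the small penalty roughly offsetting each other, the forecaster put the barrier slightly below the carbocyclic value and the product about as far above the start as the usual gap between chair and twist form.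

OrbMol v2 (a neural network potential) yielded structures and energies. From the chair the ring passes to a boat-like form. The potential imitates ωB97M-V in def2-TZVPD. The total pucker of the ring is 0.57 Å in the chair, 0.58 Å at the top and 0.73 Å in the boat-like form. At the top the total of the bond angles around N2 comes to 359°; it is about 360° in the chair and about 360° in the boat-like form. At the top the departure from flat about N2-C9 comes to about 5°. Counting starts at the starting minimum, in gas-phase electronic energy. The ring makes a climb of 8.9 kcal/mol to the saddle point. The path was traced from one starting conformer. For the barrier the forecast stood at 9.5 kcal/mol, 0.6 kcal/mol too high. The second minimum sits 5.6 kcal/mol above the first. The boat-like form then needs 3.3 kcal/mol for the reverse step. For end minus start the forecast came to 5.0 kcal/mol, 0.6 kcal/mol too low. This is the first leg of a ring inversion; the way on to the other chair was not computed.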